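The ring of atoms in which the bonds change is read from the reaction as drawn: `[CH2:4]=[N+:7]=[N-:1].C[C:3]#[C:5]c1cc(F)cc(F)c1>>C[C:3]1=[C:5](c2cc(F)cc(F)c2)[CH2:4][N:7]=[N:1]1`. At the saddle point the reacting atoms form a ring of five atoms: C4, N7, N1, C3 and C5. On the left stand two separate molecules. The diazo compound has C4 as its methylene end, joined to the central nitrogen N7, and N7 is joined to the terminal nitrogen N1; N7 carries the formal positive charge and N1 the formal negative charge. In the alkyne, C3 and C5 are joined by a triple bond; C3 bears a methyl group, and C5 bears a phenyl ring with fluorine on both meta positions. On the right the two molecules have become one ring.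

The step drawn here, read from left to right, is a 1,3-dipolar cycloaddition of a diazo compound to an alkyne.

Two bonds form: C4-C5 closes one side of the ring and N1-C3 closes the other. C4-N7 drops to a single bond. C3 and C5, triply bonded on the left, are doubly bonded on the right, with the methyl group still on C3 and the fluorinated ring still on C5.

The saddle point and the minima on both sides were optimised at B3LYP-D3(BJ)/def2-SVP. Every other level discussed here is a single point on those geometries. Two questions are open. How high is the barrier at each level? And how far does the number differ from one level to another?

Unless something else is named, barriers are counted from the complex of the two partners and given in electronic energy, in the gas phase, at B3LYP-D3(BJ)/def2-SVP.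

The shifts come ahead of the barriers. The opening comparison keeps the functional of the geometry's own level and changes the basis set. In electronic energy in the gas phase, the change from B3LYP-D3(BJ)/def2-SVP to B3LYP-D3(BJ)/6-31G(d)//B3LYP-D3(BJ)/def2-SVP lowers the barrier, counted from the complex of the two partners, by 1.4 kcal/mol. The next level keeps that basis set and carries another functional. In electronic energy in the gas phase, the change from B3LYP-D3(BJ)/def2-SVP to M06-2X/6-31G(d)//B3LYP-D3(BJ)/def2-SVP moves the barrier, counted from the complex of the two partners, by 0.8 kcal/mol: the two values count as about the same. The remaining level differs in both functional and basis set. In electronic energy in the gas phase, the change from B3LYP-D3(BJ)/def2-SVP to ωB97X-D/6-311+G(d,p)//B3LYP-D3(BJ)/def2-SVP raises the barrier, counted from the complex of the two partners, by 2.2 kcal/mol.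

What, then, are the barriers themselves, taken in the same order of levels and starting from the geometry's own? The barrier in electronic energy above the complex of the two partners in the gas phase, always with the saddle point and the minima on both sides as optimised at B3LYP-D3(BJ)/def2-SVP, comes to 20.3 kcal/mol at B3LYP-D3(BJ)/def2-SVP, 18.9 kcal/mol at B3LYP-D3(BJ)/6-31G(d), 21.1 kcal/mol at M06-2X/6-31G(d) and 22.5 kcal/mol at ωB97X-D/6-311+G(d,p).

Now the reaction energies, in that same order. The geometry's own level arrives at a reaction energy of -48.4 kcal/mol in electronic energy between the minima at the two ends of the path at B3LYP-D3(BJ)/def2-SVP in the gas phase. The next single point comes to a reaction energy of -52.3 kcal/mol in electronic energy between the minima at the two ends of the path at B3LYP-D3(BJ)/6-31G(d)//B3LYP-D3(BJ)/def2-SVP in the gas phase. Beside it stands a reaction energy of -54.5 kcal/mol in electronic energy between the minima at the two ends of the path at M06-2X/6-31G(d)//B3LYP-D3(BJ)/def2-SVP in the gas phase. The series closes with a reaction energy of -52.3 kcal/mol in electronic energy between the minima at the two ends of the path at ωB97X-D/6-311+G(d,p)//B3LYP-D3(BJ)/def2-SVP in the gas phase.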